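In `Cl[C:4]#[N+:9][N-:3]c1ccccc1` the reacting carbon C4 carries a chlorine, the central nitrogen N9 sits between C4 and N3, and N3 carries a phenyl group. In `O=C[CH:1]=[CH2:2]` C1 bears the aldehyde group and C2 is an unsubstituted methylene end. The product `O=C[C@@H:1]1[N:3](c2ccccc2)[N:9]=[C:4](Cl)[CH2:2]1` is a five-membered ring. C4-C2 forms and N3-C1 forms, and in the transition state the aldehyde carbonyl group is s-trans to the reacting double bond beside it.

How high should the climb be? The forecaster reasoned that the three-atom partner is reactive and that the enal is electron-poor, so that the frontier gap would be small. It thought that the chlorine would pull the orbital energies of that partner down a little and that the phenyl group would spread the negative charge and temper the reactivity. The forecaster judged the s-trans enal to be somewhat less activated than the s-cis one.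

How much energy should be released? The forecaster argued that two new sigma bonds bought with two pi bonds would make ring formation strongly exothermic, and it thought that the substituents would change this hardly at all.

A convention comes before any energy: the level is ωB97M-V/def2-TZVP//B3LYP-D3(BJ)/def2-SVP in the gas phase and the energies are given in electronic energy, unless something else is named; a barrier is counted from the separated molecules. For the saddle point the calculation finds a barrier in electronic energy above the separated molecules at ωB97M-V/def2-TZVP//B3LYP-D3(BJ)/def2-SVP in the gas phase that comes to -1.2 kcal/mol. The blind forecast of 11.0 kcal/mol for the barrier in electronic energy above the separated molecules at ωB97M-V/def2-TZVP//B3LYP-D3(BJ)/def2-SVP in the gas phase was 12.2 kcal/mol too high.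

Across the whole step the two sides are separated by a reaction energy in electronic energy between the separate, relaxed molecules of the two sides at ωB97M-V/def2-TZVP//B3LYP-D3(BJ)/def2-SVP in the gas phase that comes to -73.0 kcal/mol. On the energy released, the blind forecast of -50.0 kcal/mol for the reaction energy in electronic energy between the separate, relaxed molecules of the two sides at ωB97M-V/def2-TZVP//B3LYP-D3(BJ)/def2-SVP in the gas phase was 23.0 kcal/mol too high.

What does the kind of energy do to the barrier? As for the zero-point term, going from electronic energy to electronic energy with zero-point energy at B3LYP-D3(BJ)/def2-SVP in the gas phase moves the barrier, counted from the separated molecules, by 0.9 kcal/mol, which counts as about the same. With the thermal terms, going from electronic energy to enthalpy at B3LYP-D3(BJ)/def2-SVP in the gas phase moves the barrier, counted from the separated molecules, by 0.6 kcal/mol, which counts as about the same. Next, going from electronic energy to free energy (harmonic, 1 atm) at B3LYP-D3(BJ)/def2-SVP in the gas phase raises the barrier, counted from the separated molecules, by 13.0 kcal/mol.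

How are the soft vibrations treated? After Grimme, the entropy of each vibration lies between that of a harmonic oscillator and that of a free rotor, closer to the rotor the softer the vibration, while zero-point energy and enthalpy stay harmonic. With this treatment the same saddle point has a barrier in free energy (low modes after Grimme, 1 atm) above the separated molecules at ωB97M-V/def2-TZVP//B3LYP-D3(BJ)/def2-SVP in the gas phase that comes to 12.7 kcal/mol.

Which standard state is meant? The harmonic value can also be quoted as a barrier in free energy (harmonic, 1 M) above the separated molecules at ωB97M-V/def2-TZVP//B3LYP-D3(BJ)/def2-SVP in the gas phase that comes to 9.9 kcal/mol.

From where is the count taken? The two partners form a complex on the way to the saddle point, and from there the optimised structures yield a barrier in electronic energy above the complex of the two partners at ωB97M-V/def2-TZVP//B3LYP-D3(BJ)/def2-SVP in the gas phase that comes to 4.0 kcal/mol.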